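Start with the groups on and next to the reacting atoms, which you can read straight off the drawing: `C[C:5](=[O:6])[CH:2]=[C:8]=[O:9].FC(F)(F)c1cccc([CH:7]=[O:1])c1>>C[C:5]1=[CH:2][C:8](=[O:9])[O:1][C@H:7](c2cccc(C(F)(F)F)c2)[O:6]1`. As drawn, from left to right, this step is a [4+2] cycloaddition of an alpha-oxoketene with a carbonyl compound to a 1,3-dioxin-4-one.

What do you have on the left? In the ketene, a methyl group stands on C5, and C5 also carries the ketone oxygen O6. The other neighbour of C5 is C2, a carbon with one hydrogen. C2 is doubly bonded to C8, the ketene carbon, which has a double bond to O9 as well. The partner is an aldehyde: C7 carries one hydrogen, has a double bond to O1, and is attached to a benzene ring. That ring bears a trifluoromethyl group meta to C7.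

And on the right? You have one molecule, with a ring of six atoms.

Which bonds are new? Two bonds form. O6-C7 joins the ketone oxygen to the aldehyde carbon, and C8-O1 joins the ketene carbon to the aldehyde oxygen.

What becomes of the double bonds? O6-C5, C2-C8 and C7-O1 each drop to a single bond, and C5-C2 rises to a double bond.

What stands at the reacting atoms now? C7 carries O1, O6, its hydrogen and the aryl ring, four different groups, and the product is drawn with one configuration at this centre. C5 is an alkene carbon bearing the methyl group, and C8 is the carbonyl carbon of an ester, bonded to C2, O1 and O9.

The energies are electronic, in the gas phase; the geometries come from B3LYP-D3(BJ)/def2-SVP and stay the same at both levels; by reaction energy is meant the difference between the separate, relaxed molecules of the two sides. At M06-2X/def2-TZVP this step's reaction energy is -30.3 kcal/mol; at ωB97M-V/def2-TZVP it is -28.7 kcal/mol; that is a shift of +1.6 kcal/mol. For this class (473 counted steps), the same change of level shifts the reaction energy by +1.9 kcal/mol in the median, by +1.2 kcal/mol to +2.5 kcal/mol in eight of ten; this step, one of those counted, lies inside that span. As to a further step of the class, its reaction energy at M06-2X/def2-TZVP plus 1.9 kcal/mol stands for the one at ωB97M-V/def2-TZVP, usually to within 0.7 kcal/mol (how far that span reaches from its median); what the margin covers is the shift's spread among the counted steps, not the error of either level. Applied to this step, the rule turns -30.3 kcal/mol into -28.4 kcal/mol (plus 1.9 kcal/mol); the calculation at ωB97M-V/def2-TZVP has -28.7 kcal/mol, 0.3 kcal/mol away, inside the margin.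

How often such an estimate holds was counted on some computed cases of the class; for further cases it may hold less often.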